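Which of all the numbers quoted for this step is "the barrier"?

Begin with the ring of atoms in which the bonds change, and read it from the reaction as drawn: `C1CC1/[CH:1]=[CH:9]/[CH:7]=[CH2:8].C/[CH:5]=[CH:6]/[N+](=O)[O-]>>C[C@H:5]1[CH2:8][CH:7]=[CH:9][C@H:1](C2CC2)[C@@H:6]1[N+](=O)[O-]`. At the transition state six reacting atoms form that ring, in an endo arrangement. C1, C9, C7 and C8 come from `[CH2:8]=[CH:7]/[CH:9]=[CH:1]/C1CC1`, which carries the cyclopropyl group on C1. C5 and C6 come from `C/[CH:5]=[CH:6]/[N+](=O)[O-]`, which has its methyl group on C5 and its nitro group on C6. Two bonds form: C8-C5 and C1-C6. C9-C1 drops to a single bond, C8-C7 drops to a single bond, C5-C6 drops to a single bond, and C7-C9 gains double-bond character. The step drawn here, read from left to right, is a Diels-Alder reaction.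

Now the open questions. How high is the climb to that saddle point? Does the figure stay put when the kind of energy changes? What becomes of it on the same geometries at another level, and in another medium? And where does the step end?

Take one convention as home: unless something else is named, barriers are counted from the separated molecules and given in electronic energy, in the gas phase, at ωB97M-V/def2-TZVP//B3LYP-D3(BJ)/def2-SVP. For this saddle point the calculation gives a 15.5 kcal/mol barrier in electronic energy above the separated molecules at ωB97M-V/def2-TZVP//B3LYP-D3(BJ)/def2-SVP in the gas phase.

Now walk through the kinds of energy in turn, starting from that bare electronic energy. Zero-point energy is the vibrational energy that a molecule holds even in its lowest vibrational state. With this term included, the same saddle point carries a 17.5 kcal/mol barrier in electronic energy with zero-point energy above the separated molecules at ωB97M-V/def2-TZVP//B3LYP-D3(BJ)/def2-SVP in the gas phase. Moving on to enthalpy, the figure is a 16.5 kcal/mol barrier in enthalpy above the separated molecules at ωB97M-V/def2-TZVP//B3LYP-D3(BJ)/def2-SVP in the gas phase. Free energy comes next, and here the saddle point has a 31.6 kcal/mol barrier in free energy (harmonic, 1 atm) above the separated molecules at ωB97M-V/def2-TZVP//B3LYP-D3(BJ)/def2-SVP in the gas phase. The treatment of the low modes is the following switch, and with it the calculation reports a 32.0 kcal/mol barrier in free energy (low modes after Grimme, 1 atm) above the separated molecules at ωB97M-V/def2-TZVP//B3LYP-D3(BJ)/def2-SVP in the gas phase. The standard state is the last switch among the kinds of energy. With that change, the harmonic route arrives at a 29.7 kcal/mol barrier in free energy (harmonic, 1 M) above the separated molecules at ωB97M-V/def2-TZVP//B3LYP-D3(BJ)/def2-SVP in the gas phase. The route through the low modes arrives at a 30.1 kcal/mol barrier in free energy (low modes after Grimme, 1 M) above the separated molecules at ωB97M-V/def2-TZVP//B3LYP-D3(BJ)/def2-SVP in the gas phase.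

Next, hold the geometries fixed and vary the level alone. Side by side, one set of structures, the saddle point and the minima on both sides as optimised at B3LYP-D3(BJ)/def2-SVP, gives a barrier in electronic energy above the separated molecules in the gas phase of 8.2 kcal/mol at B3LYP-D3(BJ)/def2-SVP, 7.9 kcal/mol at B3LYP-D3(BJ)/6-31G(d), 10.6 kcal/mol at PBE0-D3(BJ)/def2-TZVP and 15.5 kcal/mol at ωB97M-V/def2-TZVP. Set against the level of the geometries, from B3LYP-D3(BJ)/def2-SVP to B3LYP-D3(BJ)/6-31G(d)//B3LYP-D3(BJ)/def2-SVP the barrier, counted from the separated molecules, moves by 0.3 kcal/mol: the two values count as about the same; both barriers are in electronic energy in the gas phase. In the same comparison, from B3LYP-D3(BJ)/def2-SVP to PBE0-D3(BJ)/def2-TZVP//B3LYP-D3(BJ)/def2-SVP the barrier, counted from the separated molecules, rises by 2.4 kcal/mol; both barriers are in electronic energy in the gas phase.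

One more switch remains, taken one case at a time. In the first case, at B3LYP-D3(BJ)/def2-SVP, in electronic energy, a conductor-like polarizable continuum model of toluene in place of the gas phase moves the barrier, counted from the separated molecules, by 0.2 kcal/mol: the two values count as about the same. In the second, at B3LYP-D3(BJ)/def2-SVP, in electronic energy, the SMD (solvation model based on density) continuum model of toluene in place of the gas phase raises the barrier, counted from the separated molecules, by 1.1 kcal/mol. In the third, at B3LYP-D3(BJ)/def2-SVP, in electronic energy, a conductor-like polarizable continuum model of acetonitrile in place of the gas phase moves the barrier, counted from the separated molecules, by 0.6 kcal/mol: the two values count as about the same. In the fourth, at B3LYP-D3(BJ)/def2-SVP, in electronic energy, the SMD (solvation model based on density) continuum model of acetonitrile in place of the gas phase moves the barrier, counted from the separated molecules, by 0.1 kcal/mol: the two values count as about the same.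

Past the saddle point the path leads to `C[C@H]1CC=C[C@H](C2CC2)[C@@H]1[N+](=O)[O-]`. The step has a -34.0 kcal/mol reaction energy in electronic energy between the minima at the two ends of the path at B3LYP-D3(BJ)/def2-SVP in the gas phase. The calculation also reports a -38.4 kcal/mol reaction energy in electronic energy between the minima at the two ends of the path at ωB97M-V/def2-TZVP//B3LYP-D3(BJ)/def2-SVP in the gas phase.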